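What sits on the reacting atoms? In `CO[C:7]([CH:6]=[CH2:1])=[CH2:9].C/[CH:2]=[CH:4]/C=O>>CO[C:7]1=[CH:6][CH2:1][C@@H:4](C=O)[C@H:2](C)[CH2:9]1`, C7 carries a methoxy group and stands next to the methylene end C9. C6 carries only hydrogen and joins C7 to the other methylene end, C1. On the second partner, C2 carries a methyl group and C4 carries a formyl group.

As drawn, from left to right, this step is a Diels-Alder reaction.

Which bonds have to change? C1-C4 forms and C9-C2 forms. C6-C7 rises to a double bond. C1-C6 drops to a single bond, C7-C9 drops to a single bond, and C4-C2 drops to a single bond.

What could be expected before any calculation? The forecaster reasoned that the methoxy group on C7 would make C9 the nucleophilic end. It reasoned that the aldehyde group on C4 would make C2 the electrophilic end. Such a pairing should lower the barrier relative to unsubstituted partners. The methyl group on C2 should add a small cost at the forming C9-C2 bond. The forecaster reasoned that trading two carbon-carbon pi bonds for two single bonds would be strongly downhill.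

A sceptic first asks what any quoted number refers to. Throughout, energies are given in electronic energy at ωB97M-V/def2-TZVP//B3LYP-D3(BJ)/def2-SVP in the gas phase and a barrier is counted from the separated molecules, unless something else is named. The transition state computed for this step is the exo one; the endo one lies lower in energy. How high is the barrier, then? The calculation gives a barrier of 19.4 kcal/mol at ωB97M-V/def2-TZVP//B3LYP-D3(BJ)/def2-SVP in the gas phase, in electronic energy, above the separated molecules. The blind forecast of 19.0 kcal/mol for the barrier in electronic energy above the separated molecules at ωB97M-V/def2-TZVP//B3LYP-D3(BJ)/def2-SVP in the gas phase proved 0.4 kcal/mol too low, which counts as a hit.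

Is the bare electronic energy the whole answer? Next in line comes a barrier of 21.3 kcal/mol at ωB97M-V/def2-TZVP//B3LYP-D3(BJ)/def2-SVP in the gas phase, in electronic energy with zero-point energy, above the separated molecules. The following entry is a barrier of 20.4 kcal/mol at ωB97M-V/def2-TZVP//B3LYP-D3(BJ)/def2-SVP in the gas phase, in enthalpy, above the separated molecules. The free energy of activation is the difference in Gibbs free energy between the transition state and the separated reactants, each taken in a stated standard state. That quantity comes to a barrier of 34.5 kcal/mol at ωB97M-V/def2-TZVP//B3LYP-D3(BJ)/def2-SVP in the gas phase, in free energy (harmonic, 1 atm), above the separated molecules. Does the treatment of the low modes matter? Here the answer is a barrier of 34.9 kcal/mol at ωB97M-V/def2-TZVP//B3LYP-D3(BJ)/def2-SVP in the gas phase, in free energy (low modes after Grimme, 1 atm), above the separated molecules. And the standard state? The other choice yields a barrier of 32.6 kcal/mol at ωB97M-V/def2-TZVP//B3LYP-D3(BJ)/def2-SVP in the gas phase, in free energy (harmonic, 1 M), above the separated molecules. With both choices changed, the figure is a barrier of 33.0 kcal/mol at ωB97M-V/def2-TZVP//B3LYP-D3(BJ)/def2-SVP in the gas phase, in free energy (low modes after Grimme, 1 M), above the separated molecules.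

Keeping the structures, what does each method give? Level after level on the same structures (the saddle point and the minima on both sides, from B3LYP-D3(BJ)/def2-SVP), the barrier in electronic energy above the separated molecules in the gas phase reads 11.7 kcal/mol at B3LYP-D3(BJ)/def2-SVP, 18.5 kcal/mol at M06-2X/def2-TZVP, 9.8 kcal/mol at PBE0-D3(BJ)/def2-SVP, 17.6 kcal/mol at ωB97X-D/6-311+G(d,p) and 19.4 kcal/mol at ωB97M-V/def2-TZVP. Taking each in turn, with B3LYP-D3(BJ)/def2-SVP as the reference, M06-2X/def2-TZVP//B3LYP-D3(BJ)/def2-SVP gives a barrier, counted from the separated molecules, that is 6.8 kcal/mol higher, in electronic energy in the gas phase. In the same comparison, with B3LYP-D3(BJ)/def2-SVP as the reference, ωB97X-D/6-311+G(d,p)//B3LYP-D3(BJ)/def2-SVP gives a barrier, counted from the separated molecules, that is 5.9 kcal/mol higher, in electronic energy in the gas phase. To close this series, with B3LYP-D3(BJ)/def2-SVP as the reference, PBE0-D3(BJ)/def2-SVP//B3LYP-D3(BJ)/def2-SVP gives a barrier, counted from the separated molecules, that is 1.9 kcal/mol lower, in electronic energy in the gas phase.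

What remains to be asked about a surrounding medium? The barrier, counted from the separated molecules, moves by 0.2 kcal/mol on the way from the gas phase into a conductor-like polarizable continuum model of toluene, at B3LYP-D3(BJ)/def2-SVP, in electronic energy: the two values count as about the same. Next, the barrier, counted from the separated molecules, moves by 0.6 kcal/mol on the way from the gas phase into the SMD (solvation model based on density) continuum model of toluene, at B3LYP-D3(BJ)/def2-SVP, in electronic energy: the two values count as about the same. Then, the barrier, counted from the separated molecules, moves by 0.4 kcal/mol on the way from the gas phase into a conductor-like polarizable continuum model of acetonitrile, at B3LYP-D3(BJ)/def2-SVP, in electronic energy: the two values count as about the same. Once more, the barrier, counted from the separated molecules, moves by 0.4 kcal/mol on the way from the gas phase into the SMD (solvation model based on density) continuum model of acetonitrile, at B3LYP-D3(BJ)/def2-SVP, in electronic energy: the two values count as about the same.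

Where does the step lead? The step shows a reaction energy of -33.0 kcal/mol at ωB97M-V/def2-TZVP//B3LYP-D3(BJ)/def2-SVP in the gas phase, in electronic energy, between the minima at the two ends of the path. The geometry's method reports a reaction energy of -29.6 kcal/mol at B3LYP-D3(BJ)/def2-SVP in the gas phase, in electronic energy, between the minima at the two ends of the path. The two sides also have a reaction energy of -41.9 kcal/mol at ωB97M-V/def2-TZVP//B3LYP-D3(BJ)/def2-SVP in the gas phase, in electronic energy, between the separate, relaxed molecules of the two sides. The blind forecast of -38.0 kcal/mol for the reaction energy in electronic energy between the separate, relaxed molecules of the two sides at ωB97M-V/def2-TZVP//B3LYP-D3(BJ)/def2-SVP in the gas phase proved 3.9 kcal/mol too high.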